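Start with the groups on the reacting atoms: `CC[N+:4](=[CH2:5])[O-:6].NC(=O)[CH:8]=[CH2:9]>>CC[N:4]1[CH2:5][C@@H:8](C(N)=O)[CH2:9][O:6]1` has an ethyl group on N4 of the left-hand molecule and a carbamoyl group on C8 of the right-hand one. The step drawn here, read from left to right, is a 1,3-dipolar cycloaddition of a nitrone to an alkene. The nitrone is a small open-chain molecule: N4 is double-bonded to C5, a methylene end with two hydrogens, and single-bonded to O6. N4 carries a formal plus charge and O6 a formal minus charge. The alkene is an amide with a terminal double bond: C8 holds one hydrogen beside the carbamoyl group, and C9 is a methylene end with two hydrogens. The right side of the arrow shows a single molecule, a saturated five-membered ring of N4, C5, C8, C9 and O6. Two new bonds make that ring: C5-C8 forms between the nitrone's carbon and the alkene carbon that bears the carbamoyl group, and O6-C9 forms between the nitrone's oxygen and the alkene's methylene end. No atom leaves its partner: C5-N4 drops to a single bond and C8-C9 drops to a single bond. The product carries no formal charges. C8 is a stereocentre in the product, drawn as one configuration, with a hydrogen, the carbamoyl group, C5 and C9 around it. A reaction energy is the difference between the separate, relaxed molecules of the two sides; both levels are run on one set of geometries, from B3LYP-D3(BJ)/def2-SVP; electronic energies in the gas phase are used throughout. At B3LYP/def2-SVP this step's reaction energy is -25.3 kcal/mol; at B3LYP-D3(BJ)/def2-SVP it is -31.5 kcal/mol: a shift of -6.2 kcal/mol. In this class, with 482 steps counted, shifts run from -9.0 kcal/mol to -6.1 kcal/mol in eight cases of ten, with a median of -7.4 kcal/mol; this step is among those counted and lies inside that span. As to a further step of the class, take 7.4 kcal/mol off its reaction energy at B3LYP/def2-SVP to estimate the one at B3LYP-D3(BJ)/def2-SVP, usually to within 1.6 kcal/mol, that span's farthest reach from its median; it is the shift's spread that the margin measures: how near either level comes to the true value is another matter. Applied to this step, the rule turns -25.3 kcal/mol into -32.7 kcal/mol (less 7.4 kcal/mol); the calculation at B3LYP-D3(BJ)/def2-SVP has -31.5 kcal/mol; 1.2 kcal/mol apart, inside the margin.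

How often such an estimate holds was counted on some computed cases of the class; for further cases it may hold less often.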